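Groups on the reacting atoms, read off the drawing: `C[C@H:5]1[CH:1]=[C:4](c2ccccc2Cl)[CH2:9][C:6]1=[O:8]>>C/[CH:5]=[CH:1]\[C:4](c1ccccc1Cl)=[CH2:9].[C-:6]#[O+:8]`. C5 carries a methyl group and one hydrogen, is drawn with a defined configuration, and is bonded to the carbonyl carbon C6. C9 is a bare methylene with two hydrogens, and it is the other ring neighbour of C6. C4 carries an ortho-chlorophenyl group, so the aryl ring sits directly on an alkene carbon next to C9, with the chlorine on the ring carbon beside the point of attachment. C1 carries one hydrogen. C6 bears the carbonyl oxygen O8.

The step drawn here, read from left to right, is a cheletropic loss of carbon monoxide from a cyclic ketone to a diene.

The reactant is a five-membered cyclic ketone with one double bond in the ring. Walking round it gives C6, C5, C1, C4, C9 and back to C6. The double bond is C1-C4, and it stands one atom away from the carbonyl on each side: C5 links C1 to C6, and C9 links C4 to C6. Two bonds break in this step, C5-C6 and C9-C6, and these are the two ring bonds at the carbonyl carbon. No bond forms between atoms that were apart. C6 leaves with O8 as carbon monoxide. C6-O8 is a double bond in the ketone and is drawn as a triple bond in that product, with a formal minus on C6 and a formal plus on O8.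

What stays behind is an open chain of four carbons: C5, C1, C4, C9. C5-C1 rises to a double bond, C4-C9 rises to a double bond, and C1-C4 drops to a single bond. The result is a diene with C1-C4 as its central single bond. Its two ends differ as drawn: C9 is a terminal methylene, while C5 carries the methyl group and one hydrogen. The aryl group stays on C4, an inner carbon of the diene. C5 is an alkene carbon in the product, so the stereocentre is gone, and C5-C1 is drawn with the methyl group and C4 cis to each other. Two molecules come out of one.

Counted from the minimum at the reactant end of the path, the energies are electronic, at B3LYP-D3(BJ)/def2-SVP in the gas phase; how far a bond has come is measured by the share made of its change in Wiberg bond order from end to end of the path. The step has a barrier of 56.8 kcal/mol and a reaction energy of +29.2 kcal/mol. The saddle point has C5-C6 at 2.12 Å (bond order 0.39) and C9-C6 at 2.14 Å (bond order 0.40). 59%: so far, on the mean, the two breaking bonds have come at the saddle point; over 333 steps of the class, computed alike, the median is 58%, and the middle eight tenths run from 56% to 60%: this step lies at the upper edge of that span, within a point of its end. Of these steps the half with a reaction energy of +28.4 kcal/mol or under has its saddle points at a median of 57%, the other half at 58%: within a point of each other: in this class the two halves do not part; this step is of the more uphill half. Three classes, computed alike and ordered by their median reaction energies, each with that median and, behind it, the median of how far the bonds have come at its saddle points: a Diels-Alder reaction with an alkyne as the dienophile, 78 steps: -54.9 kcal/mol, 29%; a propargyl Claisen-type [3,3]-sigmatropic rearrangement to an allene, 120 steps: -24.9 kcal/mol, 38%; this step's class, 333 steps: +28.4 kcal/mol, 58%. In this step's class the bonds have come within 2 points of the class's median in eight of ten or more of the steps: so much to allow for on a next step of the class. With the geometries unchanged, a better level, ωB97M-V/def2-TZVP, gives this step a reaction energy of +24.2 kcal/mol. At ωB97M-V/def2-TZVP the median reaction energy for this step's class would be about +24 kcal/mol in place of +28.4 kcal/mol.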